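`C[C:5](=[O:7])/[C:2](N)=[C:3](/C)[NH2:8]`

Let us put the bonds on the board before anything else. C5-C3 forms and C2-O7 forms. C2-C3 drops to a single bond and C5-O7 drops to a single bond. That is the whole bookkeeping as the drawing shows it, and we can write it as `C[C:5](=[O:7])/[C:2](N)=[C:3](/C)[NH2:8]>>C[C:5]12[O:7][C:2]1(N)[C:3]2(C)[NH2:8]`.

We begin with `C[C:5](=[O:7])/[C:2](N)=[C:3](/C)[NH2:8]`. C5 is the carbonyl carbon and carries a methyl group and O7. It is joined to C2, which bears an amino group and is doubly bonded to C3. On C3 we find a methyl group and the amino nitrogen N8. In `C[C:5]12[O:7][C:2]1(N)[C:3]2(C)[NH2:8]` the chain has closed on itself: C5, C2 and C3 make a ring of three carbons, and C5, O7 and C2 make a second three-membered ring that shares the bond between C5 and C2. At the saddle point the reacting atoms form a ring of four atoms, namely C5, O7, C2 and C3.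

The saddle point and the minima on both sides of it are optimised once, and every other level is then a single point on those geometries. So we have questions for the board. How high is the climb from the open chain to this saddle point? How does that height answer when we change the level? And what does the product end of the path cost?

We fix our convention now: the level is B3LYP-D3(BJ)/def2-SVP in the gas phase and the energies are given in electronic energy, unless something else is named; a barrier is counted from the minimum at the reactant end of the path.

For the climb itself, the barrier in electronic energy above the minimum at the reactant end of the path in the gas phase, always with the saddle point and the minima on both sides as optimised at B3LYP-D3(BJ)/def2-SVP, comes to 83.1 kcal/mol at B3LYP-D3(BJ)/def2-SVP, 82.7 kcal/mol at B3LYP/def2-SVP, 82.2 kcal/mol at M06-2X/def2-TZVP and 81.3 kcal/mol at ωB97M-V/def2-TZVP.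

Now we turn to the other end of the path. At the geometry's own level the calculation gives a reaction energy of 68.1 kcal/mol in electronic energy between the minima at the two ends of the path at B3LYP-D3(BJ)/def2-SVP in the gas phase. Next to it we write a reaction energy of 67.0 kcal/mol in electronic energy between the minima at the two ends of the path at B3LYP/def2-SVP//B3LYP-D3(BJ)/def2-SVP in the gas phase. Going on along the board, we get a reaction energy of 58.5 kcal/mol in electronic energy between the minima at the two ends of the path at M06-2X/def2-TZVP//B3LYP-D3(BJ)/def2-SVP in the gas phase. The fourth entry is a reaction energy of 60.9 kcal/mol in electronic energy between the minima at the two ends of the path at ωB97M-V/def2-TZVP//B3LYP-D3(BJ)/def2-SVP in the gas phase.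

What remains is to set each barrier against that of the geometry's own level, in the same order. On the dispersion term, at B3LYP-D3(BJ)/def2-SVP, in electronic energy, the D3(BJ) dispersion term moves the barrier, counted from the minimum at the reactant end of the path, by 0.4 kcal/mol, which counts as about the same. Then, in electronic energy in the gas phase, the change from B3LYP-D3(BJ)/def2-SVP to M06-2X/def2-TZVP//B3LYP-D3(BJ)/def2-SVP moves the barrier, counted from the minimum at the reactant end of the path, by 0.9 kcal/mol, which counts as about the same. And finally, in electronic energy in the gas phase, the change from B3LYP-D3(BJ)/def2-SVP to ωB97M-V/def2-TZVP//B3LYP-D3(BJ)/def2-SVP lowers the barrier, counted from the minimum at the reactant end of the path, by 1.8 kcal/mol.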